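`COC[C:1]1=[C:3](C(C)(C)C)[O:7][C:4](=[O:9])[C:2]1=[O:5]`

The question is which bonds change in this step and what the calculation gives for its barrier. A methoxymethyl group sits on C1 and a tert-butyl group on C3, the two carbons of the ring double bond, and C2 and C4 each carry a carbonyl oxygen, O5 on C2 and O9 on C4: `COC[C:1]1=[C:3](C(C)(C)C)[O:7][C:4](=[O:9])[C:2]1=[O:5]>>COC[C:1]([C:3](C(C)(C)C)=[O:7])=[C:2]=[O:5].[C-:4]#[O+:9]`. As drawn, from left to right, this step is a loss of carbon monoxide from a furan-2,3-dione to an alpha-oxoketene.

The reactant's ring has five members, four carbons and one oxygen. Read round it, O7 links C3 to C4, C4 links O7 to C2, and C2 links C4 to C1. None of the ring atoms bears a hydrogen, and no hydrogen shifts in this step. The neighbours of C4 are O7, O9 and C2.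

Two bonds break, both at C4: O7-C4 and C4-C2. No new bond forms between atoms that were apart in the reactant. C4 leaves with O9 as carbon monoxide, where C4-O9, a double bond on the ring, is drawn as a triple bond with a negative formal charge on C4 and a positive one on O9. The ring is open now, and O7 stays on C3 alone. O7-C3 rises to a double bond, a ketone carbonyl at C3 that still bears the tert-butyl group. C1-C3 drops to a single bond and C2-C1 rises to a double bond. In `COC[C:1](=[C:2]=[O:5])[C:3](=[O:7])C(C)(C)C` C2 stands between two double bonds, one to C1 and one to O5, and C1 bears the methoxymethyl group and the ketone carbon C3 as well.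

Counted from the reactant at its lowest located minimum: electronic energies, gas phase, geometries from B3LYP-D3(BJ)/def2-SVP throughout. Between B3LYP/def2-SVP and B3LYP-D3(BJ)/def2-SVP this step's barrier moves by -0.7 kcal/mol: from 35.1 kcal/mol to 34.4 kcal/mol. Eight of ten of the 219 steps of its class computed alike show a move between -1.0 kcal/mol and -0.2 kcal/mol, with a median of -0.5 kcal/mol: this step lies inside that span. A small median move, -0.5 kcal/mol: on a next step of this class computed alike allow for 0.5 kcal/mol around the barrier at B3LYP/def2-SVP with the median added: so near the sum came to the barrier at B3LYP-D3(BJ)/def2-SVP in eight of ten or more of these steps. Tried on this step: 34.6 kcal/mol expected, 34.4 kcal/mol found at B3LYP-D3(BJ)/def2-SVP: off by 0.2 kcal/mol, inside the allowance.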